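Exam question: how high is the barrier of the step `C=[C:5]=[CH:3][C:6](=C)[C:1](C)(C)[CH3:8]>>C[C:1](C)=[CH2:8].C=[CH:5][CH:3]=[C:6]=C`, and how far does that number differ from level to level?

Start with the reactant. C6 carries a methylene group by a double bond and is joined to C1, a quaternary carbon that bears two methyl groups and the methyl carbon C8, which holds H8. On its other side C6 is joined to C3, the carbon with one hydrogen at one end of an allene unit; C5 is the central carbon of that unit, and a terminal methylene group stands at its far end.

The products say what must change. H8 ends up on C5, so C5-H8 forms and C8-H8 breaks. C1-C6 breaks, which splits off `[CH2:8]=[C:1](C)C` and leaves `C=[C:6]=[CH:3][CH:5]=C`. In the same step C1-C8 rises to a double bond, C6-C3 rises to a double bond, and C3-C5 drops to a single bond. At the saddle point the reacting atoms C1, C8, H8, C5, C3 and C6 form a ring of six atoms.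

The saddle point and the minima on both sides were optimised at B3LYP-D3(BJ)/def2-SVP in the gas phase; every other level is a single point on those geometries. Two questions are open. How high is the barrier at the geometry's own level? What does each other level give for the barrier and the reaction energy?

What follows is electronic energy at B3LYP-D3(BJ)/def2-SVP in the gas phase wherever nothing else is named, with each barrier counted from the minimum at the reactant end of the path. For this step the calculation arrives at a barrier in electronic energy above the minimum at the reactant end of the path at B3LYP-D3(BJ)/def2-SVP in the gas phase that comes to 64.7 kcal/mol. The path also carries a 19.1 kcal/mol reaction energy in electronic energy between the minima at the two ends of the path at B3LYP-D3(BJ)/def2-SVP in the gas phase.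

What does the dispersion term do to the barrier? At B3LYP-D3(BJ)/def2-SVP, in electronic energy, the D3(BJ) dispersion term moves the barrier, counted from the minimum at the reactant end of the path, by 0.1 kcal/mol, which counts as about the same. Leaving the term out yields a barrier in electronic energy above the minimum at the reactant end of the path at B3LYP/def2-SVP//B3LYP-D3(BJ)/def2-SVP in the gas phase that comes to 64.8 kcal/mol. Here the path carries a 15.1 kcal/mol reaction energy in electronic energy between the minima at the two ends of the path at B3LYP/def2-SVP//B3LYP-D3(BJ)/def2-SVP in the gas phase.

Two levels with another functional and another basis set remain. The next of them returns a barrier in electronic energy above the minimum at the reactant end of the path at M06-2X/def2-TZVP//B3LYP-D3(BJ)/def2-SVP in the gas phase that comes to 72.7 kcal/mol, and the path has a 20.2 kcal/mol reaction energy in electronic energy between the minima at the two ends of the path at M06-2X/def2-TZVP//B3LYP-D3(BJ)/def2-SVP in the gas phase. Set against B3LYP-D3(BJ)/def2-SVP, M06-2X/def2-TZVP//B3LYP-D3(BJ)/def2-SVP raises the barrier, counted from the minimum at the reactant end of the path, by 8.0 kcal/mol, both in electronic energy in the gas phase.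

The remaining level gives a barrier in electronic energy above the minimum at the reactant end of the path at ωB97M-V/def2-TZVP//B3LYP-D3(BJ)/def2-SVP in the gas phase that comes to 73.7 kcal/mol. For the two ends of the path it gives a 20.1 kcal/mol reaction energy in electronic energy between the minima at the two ends of the path at ωB97M-V/def2-TZVP//B3LYP-D3(BJ)/def2-SVP in the gas phase. Set against B3LYP-D3(BJ)/def2-SVP, ωB97M-V/def2-TZVP//B3LYP-D3(BJ)/def2-SVP raises the barrier, counted from the minimum at the reactant end of the path, by 9.0 kcal/mol, both in electronic energy in the gas phase.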